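The question: trace the step `C=C/[CH:1]=[N+:6](/C)[CH2-:9].C/[CH:5]=[CH:7]/OC(F)(F)F>>C=C[C@@H:1]1[N:6](C)[CH2:9][C@H:5](C)[C@H:7]1OC(F)(F)F` along its path, from the structures at the reactant end to the product end, and state where its transition state lies and how high its barrier is.

The ring of atoms in which the bonds change has five members: C1, N6 and C9 of the azomethine ylide `C=C/[CH:1]=[N+:6](\[CH2-:9])C`, and C5 and C7 of the alkene `C/[CH:5]=[CH:7]/OC(F)(F)F`. In the ylide, C1 carries the vinyl group, N6 carries a methyl group and a formal positive charge, and C9 is a methylene end with a formal negative charge. In the alkene, C5 carries a methyl group and C7 carries the trifluoromethoxy group. The step drawn here, read from left to right, is a 1,3-dipolar cycloaddition of an azomethine ylide to an alkene. Two bonds form, C1-C7 and C9-C5, and these two bonds close the ring. C1-N6 drops to a single bond. C7-C5 drops to a single bond. The product `C=C[C@H:1]1[C@H:7](OC(F)(F)F)[C@@H:5](C)[CH2:9][N:6]1C` is a five-membered ring with one nitrogen, N6, which keeps its methyl group; the vinyl group stays on C1, the trifluoromethoxy group on C7 and the methyl group on C5. The formal charges of the ylide are gone there. The calculation follows the exo transition state. Endo and exo go by the alkene's methyl group here, and not by its ether group.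

For the energies that come, energies are given in electronic energy at B3LYP-D3(BJ)/def2-SVP in the gas phase and a barrier is counted from the complex of the two partners, unless something else is named. For the bonds, the charges are IAO charges and the bond orders are of Wiberg's kind, in the IAO basis. The two pairs of atoms to watch on the path are C1 and C7, and C9 and C5. At 25% of the stretch of the path in which the bonds change, the electronic energy at B3LYP-D3(BJ)/def2-SVP in the gas phase is 7.4 kcal/mol above the complex of the two partners, with C1-C7 at 2.55 Å (bond order 0.15), C9-C5 at 2.50 Å (0.18).

Where does the transition state lie? The transition state comes at 38% of the stretch of the path in which the bonds change. Is that transition state early or late? Judged by how far the bond changes have come at the transition state, 27% on average (under 40% early, over 60% late), the transition state is early; the per cent of the stretch says where it lies on the way, which is another measure. How high is the barrier? The climb comes out as an 8.4 kcal/mol barrier above the complex of the two partners, in electronic energy at B3LYP-D3(BJ)/def2-SVP in the gas phase. Beside it stands an 8.5 kcal/mol barrier above the complex of the two partners, in electronic energy at ωB97M-V/def2-TZVP//B3LYP-D3(BJ)/def2-SVP in the gas phase. The path runs in one stage.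

Then the two bonds to read again are C1-C7 and C9-C5. At 98% of the stretch of the path in which the bonds change, the electronic energy at B3LYP-D3(BJ)/def2-SVP in the gas phase is 35.4 kcal/mol below the complex of the two partners, with C1-C7 at 1.74 Å (bond order 0.88), C9-C5 at 1.64 Å (0.94). From the point at 98% of that stretch the energy has 11.5 kcal/mol yet to fall to the minimum at the product end of the path. The step has a reaction energy of -46.9 kcal/mol between the minima at the two ends of the path, in electronic energy at B3LYP-D3(BJ)/def2-SVP in the gas phase. For steps of this kind the more reliable ωB97M-V/def2-TZVP puts the reaction energy about 9 kcal/mol lower than B3LYP-D3(BJ)/def2-SVP does, which would make it about -56 kcal/mol for this step.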